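`C[CH2:7][NH:9][CH:5](O)[CH3:6]`

C6-H7 is the bond to be made, C5-C6 and C7-H7 the bonds to be broken, in the reaction `C[CH2:7][NH:9][CH:5](O)[CH3:6]>>C/[CH:7]=[NH+:9]/[CH-:5]O.[CH4:6]`. The steps of its class are taken from two public data sets and computed anew: those in which the same pattern of bonds between the same elements forms, breaks and changes in order.

The starting molecule is a small open-chain secondary amine. Its nitrogen, N9, carries one hydrogen and two carbon arms. One arm is an ethyl group, attached through its methylene carbon C7. That carbon carries a methyl group, the hydrogen H7, a second hydrogen and N9. The other arm begins at C5, which carries a hydroxyl group, one hydrogen, the methyl carbon C6 and N9. Nitrogen and oxygen therefore share one carbon, and the molecule as drawn has neither a ring nor a multiple bond.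

The step takes this one molecule to two. The methyl group on C5 comes away as methane, `[CH4:6]`, and the fourth hydrogen of that methane is H7, taken from C7 on the other arm. At the saddle point the reacting atoms C5, C6, H7, C7 and N9 form a ring of five atoms.

Everything else ends up in the second product, `C/[CH:7]=[NH+:9]/[CH-:5]O`, which is neutral as a whole. In it C7-N9 rises to a double bond. C7 now bears its methyl group and one hydrogen, N9 bears its hydrogen and a formal positive charge, and C5 bears the hydroxyl group, one hydrogen and a formal negative charge. The hydroxyl group and the methyl group on C7 are carried along as drawn, with no bond to either of them made or broken.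

The geometries come from B3LYP-D3(BJ)/def2-SVP; the barriers, electronic energies in the gas phase, count from the minimum at the reactant end of the path. 90.2 kcal/mol at M06-2X/def2-TZVP, 90.6 kcal/mol at ωB97M-V/def2-TZVP: this step's barrier moves by +0.4 kcal/mol between the two. Of its class 79 steps are computed alike: for them that move has a median of +0.4 kcal/mol, and eight of ten lie between -0.1 kcal/mol and +0.8 kcal/mol: this step lies inside that span. A small median move, +0.4 kcal/mol: what counts on a next step of this class computed alike is the allowance, 0.5 kcal/mol around the barrier at M06-2X/def2-TZVP with the median added: it held in eight of ten or more of these steps. For this step too the sum came within the allowance: 90.6 kcal/mol, 0.0 kcal/mol from its barrier at ωB97M-V/def2-TZVP; with nothing added the two barriers lie 0.4 kcal/mol apart; this step is one of the 79 steps counted.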